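I start at the reactant end, where every bond stands as drawn on the left. The reaction is `C[N+:6](=[CH2:2])[N-:7]C(=O)C(F)(F)F.C=CC[CH:9]=[CH2:8]>>C=CC[C@H:9]1[N:7](C(=O)C(F)(F)F)[N:6](C)[CH2:2][CH2:8]1`. The step drawn here, read from left to right, is a 1,3-dipolar cycloaddition of an azomethine imine to an alkene.

I take the dipole apart atom by atom. The structure `C[N+:6](=[CH2:2])[N-:7]C(=O)C(F)(F)F` has N6 in the middle. N6 carries the formal plus charge, a methyl group and a double bond to the methylene carbon C2. N7 is joined to N6 and carries the formal minus charge. N7 also bears a carbonyl group, and that carbonyl carbon bears the trifluoromethyl group. So C2, N6 and N7 make up the reacting chain.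

Now the alkene. The structure `C=CC[CH:9]=[CH2:8]` has two terminal double bonds, with one methylene group between them. Only C8 and C9 carry labels. C8 is the methylene end of the reacting double bond. C9 carries the allyl group, and that group passes into the product as it stands.

Now the right side. The product `C=CC[C@H:9]1[N:7](C(=O)C(F)(F)F)[N:6](C)[CH2:2][CH2:8]1` holds a ring of five atoms, and it is drawn with no formal charges.

I do the bookkeeping next. C2-C8 forms. N7-C9 forms. C2-N6 drops to a single bond. C8-C9 drops to a single bond. N6 and N7 stay joined to each other.

That settles what changes. Now I need energies and bond orders. What follows is electronic energy at B3LYP-D3(BJ)/def2-SVP in the gas phase, with each barrier counted from the complex of the two partners, wherever nothing else is named. Charges are IAO charges and bond orders are Wiberg bond orders in the IAO basis.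

I walk the path now. I look at C2 and C8, then at N7 and C9. At 24% of the stretch of the path in which the bonds change, the electronic energy at B3LYP-D3(BJ)/def2-SVP in the gas phase is 6.4 kcal/mol above the complex of the two partners, with C2-C8 at 2.50 Å (bond order 0.15), N7-C9 at 2.52 Å (0.10).

I keep going. Where does the transition state lie? The transition state lies at 43% of the stretch of the path in which the bonds change. How high is it? The climb comes out as a 9.1 kcal/mol barrier in electronic energy above the complex of the two partners at B3LYP-D3(BJ)/def2-SVP in the gas phase. Beside it stands a 12.4 kcal/mol barrier in electronic energy above the complex of the two partners at ωB97M-V/def2-TZVP//B3LYP-D3(BJ)/def2-SVP in the gas phase.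

Is this transition state early or late? At the transition state the two forming bonds stand, on average, at 31% of their change in bond order; under 40% counts as early and over 60% as late, so it is early; the per cent of the stretch measures something else, the place on the way. The path runs in one stage. The transition state has the endo shape, with the allyl group as the reference group.

I go on to the same four atoms, C2, C8, N7 and C9. At 49% of the stretch of the path in which the bonds change, the electronic energy at B3LYP-D3(BJ)/def2-SVP in the gas phase is 8.5 kcal/mol above the complex of the two partners, with C2-C8 at 2.06 Å (bond order 0.50), N7-C9 at 2.30 Å (0.30). From the point at 49% of that stretch the energy has 46.1 kcal/mol yet to fall to the minimum at the product end of the path. The step has a -37.6 kcal/mol reaction energy in electronic energy between the minima at the two ends of the path at B3LYP-D3(BJ)/def2-SVP in the gas phase.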